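Student: When the hydroxyl group in this molecule moves from one carbon to the other, what does the journey look like along the path?

Let us begin with what stands on the reacting atoms. The reactant is `C/[C:4](N)=[N:7]\[C@@H:5](N)[OH:1]`. C5 carries a hydrogen, an amino group, the hydroxyl oxygen O1 and the nitrogen N7. N7 is doubly bonded to C4, and C4 also carries a methyl group and an amino group. The product is `C[C@@:4](N)(/[N:7]=[CH:5]\N)[OH:1]`. There O1 sits on C4, next to the methyl group, the amino group and N7, while C5 keeps its hydrogen and its amino group. Reading one drawing against the other, C4-O1 forms and C5-O1 breaks. C4-N7 drops to a single bond and C5-N7 rises to a double bond. The reacting atoms C4, N7, C5 and O1 form a ring of four atoms at the transition state.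

What would one expect from the drawings alone? The forecaster reasoned that a shift through a four-membered arrangement should be costly. It thought that the lone pairs on nitrogen and oxygen would soften this cost somewhat, and its barrier estimate was made on that footing. The forecaster argued that the amino group on C5 would push electron density into the breaking bond, so that C5-O1 should change before C4-O1. The forecaster judged that both ends have a saturated carbon with three heteroatoms, so the two ends should lie close in energy and the transition state should be central. The forecaster pictured no intermediate, and it expected the path to run in one stage.

Now to the calculation, and two conventions come with it. For the energies, the level is B3LYP-D3(BJ)/def2-SVP in the gas phase and the energies are given in electronic energy, unless something else is named; a barrier is counted from the minimum at the reactant end of the path. For the bonds, by bond order is meant the Wiberg bond order in the IAO basis, by charge the IAO charge.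

Walk from the reactant end and keep your eye on the oxygen and its two carbon partners. In the opening part of the stretch, at 27% of the stretch of the path in which the bonds change the electronic energy at B3LYP-D3(BJ)/def2-SVP in the gas phase is 40.6 kcal/mol above the minimum at the reactant end of the path, with C4-O1 at 2.22 Å (bond order 0.10), C5-O1 at 1.84 Å (0.60). Next, look for the top of the profile. The saddle point stands for a 49.2 kcal/mol barrier in electronic energy above the minimum at the reactant end of the path at B3LYP-D3(BJ)/def2-SVP in the gas phase. A single-point refinement on the same geometry yields a 51.6 kcal/mol barrier in electronic energy above the minimum at the reactant end of the path at ωB97M-V/def2-TZVP//B3LYP-D3(BJ)/def2-SVP in the gas phase. Concerning the height, the blind forecast of 38.0 kcal/mol for the barrier in electronic energy above the minimum at the reactant end of the path at B3LYP-D3(BJ)/def2-SVP in the gas phase was 11.2 kcal/mol too low.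

Where on the path does that top lie? The blind forecast that the transition state would be central holds: judged by how far the bond changes have come, the transition state is central.

Then there is the question of the sequence of the two bonds to oxygen. The forecast that C5-O1 would change before C4-O1 along the path has the numbers leaning its way: the bond orders put C5-O1 ahead, though not by enough on every measure for a firm call. As to the form of the path as a whole, the forecast that the path would run in one stage holds: along the path the bonds change in one stage.

Finally, go to the product end and look once again at where O1 stands between its two carbons: at 99% of the stretch of the path in which the bonds change the electronic energy at B3LYP-D3(BJ)/def2-SVP in the gas phase is 25.4 kcal/mol above the minimum at the reactant end of the path, with C4-O1 at 1.57 Å (bond order 0.80), C5-O1 at 2.47 Å (0.03).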